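Student: How far does the barrier of this step differ from one level of theory to the next?

Tutor: Begin with the groups on the reacting atoms, in this drawing: `[CH:3]#[N+:1][NH-:2].COC(=O)O[C:4]1=[CH:6]CCCC1>>COC(=O)O[C@:4]12CCCC[C@H:6]1[NH:2][N:1]=[CH:3]2`. On the left, C3 carries one hydrogen and is triply bonded to N1, which bears the positive charge, while N2 carries a hydrogen and the negative charge. In the other molecule, C4 and C6 are the two ends of the double bond of a six-membered ring. C4 carries the oxygen of a methyl carbonate group, and C6 carries one hydrogen. On the right, C3-C4 is a new bond, N2-C6 is a new bond, and C4-C6 drops to a single bond. C3-N1 stands triple on the left and double on the right.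

The step drawn here, read from left to right, is a 1,3-dipolar cycloaddition of a nitrile imine to an alkene.

The saddle point and the minima on both sides were optimised at B3LYP-D3(BJ)/def2-SVP. Every other level here is a single point on those geometries. At that saddle point the reacting atoms C3, C4, C6, N2 and N1 form a ring of five atoms. Two questions are open. What does each other level do to the barrier? And how high is the barrier at each level? One convention comes in here: unless the sentence names something else, read every energy as electronic energy at B3LYP-D3(BJ)/def2-SVP in the gas phase and every barrier as measured from the separated molecules.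

Take the shifts ahead of the barriers themselves, one level at a time. Begin with the two levels whose names open as the geometry's own does. For the first of them, set against B3LYP-D3(BJ)/def2-SVP, B3LYP/6-31G(d)//B3LYP-D3(BJ)/def2-SVP raises the barrier, counted from the separated molecules, by 7.7 kcal/mol; both barriers are in electronic energy in the gas phase. For the second of that pair, set against B3LYP-D3(BJ)/def2-SVP, B3LYP-D3(BJ)/def2-TZVP//B3LYP-D3(BJ)/def2-SVP raises the barrier, counted from the separated molecules, by 4.0 kcal/mol; both barriers are in electronic energy in the gas phase.

Now come two levels with names of their own. For the first, set against B3LYP-D3(BJ)/def2-SVP, M06-2X/6-311+G(d,p)//B3LYP-D3(BJ)/def2-SVP raises the barrier, counted from the separated molecules, by 2.5 kcal/mol; both barriers are in electronic energy in the gas phase. For the second, set against B3LYP-D3(BJ)/def2-SVP, PBE0-D3(BJ)/def2-TZVP//B3LYP-D3(BJ)/def2-SVP raises the barrier, counted from the separated molecules, by 3.2 kcal/mol; both barriers are in electronic energy in the gas phase.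

With the shifts in hand, we can turn to the barriers themselves, in the same order of levels. With the saddle point and the minima on both sides kept as optimised at B3LYP-D3(BJ)/def2-SVP, the barrier in electronic energy above the separated molecules in the gas phase comes to 6.7 kcal/mol at B3LYP-D3(BJ)/def2-SVP, 14.4 kcal/mol at B3LYP/6-31G(d), 10.7 kcal/mol at B3LYP-D3(BJ)/def2-TZVP, 9.2 kcal/mol at M06-2X/6-311+G(d,p) and 9.9 kcal/mol at PBE0-D3(BJ)/def2-TZVP.

Now take the step as a whole, from one side of the arrow to the other. The calculation arrives at a reaction energy that comes to -62.6 kcal/mol between the separate, relaxed molecules of the two sides, in electronic energy at B3LYP-D3(BJ)/def2-SVP in the gas phase. Beside it stands a reaction energy that comes to -56.3 kcal/mol between the separate, relaxed molecules of the two sides, in electronic energy at B3LYP/6-31G(d)//B3LYP-D3(BJ)/def2-SVP in the gas phase. Next comes a reaction energy that comes to -55.8 kcal/mol between the separate, relaxed molecules of the two sides, in electronic energy at B3LYP-D3(BJ)/def2-TZVP//B3LYP-D3(BJ)/def2-SVP in the gas phase. Then there is a reaction energy that comes to -68.1 kcal/mol between the separate, relaxed molecules of the two sides, in electronic energy at M06-2X/6-311+G(d,p)//B3LYP-D3(BJ)/def2-SVP in the gas phase. The last entry is a reaction energy that comes to -65.9 kcal/mol between the separate, relaxed molecules of the two sides, in electronic energy at PBE0-D3(BJ)/def2-TZVP//B3LYP-D3(BJ)/def2-SVP in the gas phase.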